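`COC(=O)c1ccc([CH2:2][CH2:8][Se@:7](C)=[O:6])cc1`

Which bonds change between the named atoms of the step below, and what barrier belongs to it?

C2 is a methylene carbon joined to a benzene ring, and C8 is a methylene carbon joined to C2 and to Se7. Se7 carries a methyl group and the oxygen O6, and it is drawn as a stereocentre. The benzene ring also bears a methyl ester group, para to the two-carbon chain. The step as drawn is `COC(=O)c1ccc([CH2:2][CH2:8][Se@:7](C)=[O:6])cc1>>COC(=O)c1ccc([CH:2]=[CH2:8])cc1.C[Se:7][OH:6]`. The step drawn here, read from left to right, is a selenoxide syn elimination.

The reactant `COC(=O)c1ccc([CH2:2][CH2:8][Se@:7](C)=[O:6])cc1` is a single neutral molecule with no formal charges as drawn. H2 is one of the two hydrogens on C2, and H2 and O6 share no bond in this structure. The reacting atoms are therefore H2, C2, C8, Se7 and O6. The ester group, the benzene ring and the methyl group on Se7 take no part in the bond changes.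

Two bonds break and one forms. H2-C2 breaks, which takes one hydrogen from C2. C8-Se7 breaks, which separates the selenium from the carbon chain. H2-O6 is the new bond, so H2 ends up on oxygen. C2-C8 rises to a double bond, and Se7-O6 drops to a single bond.

Two molecules result. In `[CH2:8]=[CH:2]c1ccc(C(=O)OC)cc1`, the ring bears a vinyl group: C2 keeps one hydrogen and C8 is a terminal methylene. In `C[Se:7][OH:6]`, Se7 bears its methyl group and O6, and O6 bears the former H2.

On geometries from B3LYP-D3(BJ)/def2-SVP throughout: electronic energies in the gas phase, with barriers from the reactant at its lowest located minimum. This step's barrier is 17.7 kcal/mol at B3LYP-D3(BJ)/def2-SVP and 19.8 kcal/mol at B3LYP-D3(BJ)/def2-TZVP: it moves by +2.1 kcal/mol. The 35 steps of its class computed alike show +2.8 kcal/mol in the median for that change, eight of ten between +1.9 kcal/mol and +3.3 kcal/mol: this step lies inside that span. What to allow for on a next step of this class computed alike: 0.9 kcal/mol around the barrier at B3LYP-D3(BJ)/def2-SVP with the class's median added, as in eight of ten or more of these steps. For this step too the sum came within the allowance: 20.5 kcal/mol, 0.7 kcal/mol from its barrier at B3LYP-D3(BJ)/def2-TZVP; without the median added the miss is 2.1 kcal/mol; this step is one of the 35 steps counted.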